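The reactant `COC(=O)C1(C(=O)OC)C[CH:7]([Se@@:2](C)=[O:5])[CH2:8]1` is built on a four-membered carbon ring. One ring carbon carries two methyl ester groups. C7 carries the selenium atom Se2, which also bears a methyl group and O5, the oxygen drawn double to it. The ring neighbours of C7 are a methylene group and C8. C8 carries H8 and is bonded to the carbon with the two ester groups. The step as drawn is `COC(=O)C1(C(=O)OC)C[CH:7]([Se@@:2](C)=[O:5])[CH2:8]1>>COC(=O)C1(C(=O)OC)C[CH:7]=[CH:8]1.C[Se:2][OH:5]`. The step drawn here, read from left to right, is a selenoxide syn elimination. Read across the arrow, H8 leaves C8 and ends on O5: H8-O5 forms, H8-C8 breaks and C7-Se2 breaks. C8-C7 rises to a double bond, and Se2-O5 drops to a single bond. The ester groups stay in place in `COC(=O)C1(C(=O)OC)C=CC1`, while Se2 leaves with its methyl group and O5 as `C[Se]O`.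

Two things are open. How high is the saddle point that carries H8 across to O5, and how far does that height differ from one level of theory to another? The saddle point and the minima on both sides were optimised at B3LYP-D3(BJ)/def2-SVP in the gas phase; every other level named here is a single point on those structures. Unless something else is named, barriers are counted from the reactant at its lowest located minimum and given in electronic energy, in the gas phase, at B3LYP-D3(BJ)/def2-SVP. The calculation gives a barrier of 22.1 kcal/mol above the reactant at its lowest located minimum, in electronic energy at B3LYP-D3(BJ)/def2-SVP in the gas phase.

The same structures now go through four further levels, one functional after another and one basis set after another. The first of these single points gives a barrier of 20.8 kcal/mol above the reactant at its lowest located minimum, in electronic energy at B3LYP/def2-SVP//B3LYP-D3(BJ)/def2-SVP in the gas phase. A second basis set brings a barrier of 23.4 kcal/mol above the reactant at its lowest located minimum, in electronic energy at B3LYP/6-31G(d)//B3LYP-D3(BJ)/def2-SVP in the gas phase. Another functional on that basis set brings a barrier of 27.5 kcal/mol above the reactant at its lowest located minimum, in electronic energy at M06-2X/6-31G(d)//B3LYP-D3(BJ)/def2-SVP in the gas phase. The final single point comes out with a barrier of 25.6 kcal/mol above the reactant at its lowest located minimum, in electronic energy at PBE0-D3(BJ)/def2-TZVP//B3LYP-D3(BJ)/def2-SVP in the gas phase.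

A further question concerns the two sides of the arrow: how far apart do they lie at each level? The starting figure is a 12.8 kcal/mol reaction energy between the separate, relaxed molecules of the two sides, in electronic energy at B3LYP-D3(BJ)/def2-SVP in the gas phase. The single points, in the same sequence, open with a 3.3 kcal/mol reaction energy between the separate, relaxed molecules of the two sides, in electronic energy at B3LYP/def2-SVP//B3LYP-D3(BJ)/def2-SVP in the gas phase. The second basis set brings a 5.5 kcal/mol reaction energy between the separate, relaxed molecules of the two sides, in electronic energy at B3LYP/6-31G(d)//B3LYP-D3(BJ)/def2-SVP in the gas phase. The other functional on that basis set brings an 11.3 kcal/mol reaction energy between the separate, relaxed molecules of the two sides, in electronic energy at M06-2X/6-31G(d)//B3LYP-D3(BJ)/def2-SVP in the gas phase. The final single point comes out with a 14.6 kcal/mol reaction energy between the separate, relaxed molecules of the two sides, in electronic energy at PBE0-D3(BJ)/def2-TZVP//B3LYP-D3(BJ)/def2-SVP in the gas phase.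

How far, then, does each single point lie from the barrier of the level that supplied the structures? Taking the single points in the same sequence, with B3LYP-D3(BJ)/def2-SVP as the reference, B3LYP/def2-SVP//B3LYP-D3(BJ)/def2-SVP gives a barrier, counted from the reactant at its lowest located minimum, that is 1.3 kcal/mol lower, in electronic energy in the gas phase. For the second basis set, with B3LYP-D3(BJ)/def2-SVP as the reference, B3LYP/6-31G(d)//B3LYP-D3(BJ)/def2-SVP gives a barrier, counted from the reactant at its lowest located minimum, that is 1.3 kcal/mol higher, in electronic energy in the gas phase (this shift includes the effect of dropping the dispersion correction). For the other functional on that basis set, with B3LYP-D3(BJ)/def2-SVP as the reference, M06-2X/6-31G(d)//B3LYP-D3(BJ)/def2-SVP gives a barrier, counted from the reactant at its lowest located minimum, that is 5.4 kcal/mol higher, in electronic energy in the gas phase. For the final single point, with B3LYP-D3(BJ)/def2-SVP as the reference, PBE0-D3(BJ)/def2-TZVP//B3LYP-D3(BJ)/def2-SVP gives a barrier, counted from the reactant at its lowest located minimum, that is 3.5 kcal/mol higher, in electronic energy in the gas phase.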